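Bonds to sort out in `N[c:2]1[cH:6][cH:3][nH][c:9]1N>>N[C:2]1=[CH:6][CH:3]2N[C:9]12N`: C9-C3, C9-C2, C2-C6 and C3-C6. A class here gathers steps in which the same bonds change; in this step a carbon-carbon bond forms, an aromatic carbon-carbon bond becomes a double bond, two aromatic carbon-carbon bonds become single bonds and two aromatic carbon-nitrogen bonds become single bonds; its fellow members are steps that start from one molecule, from two public data sets, recomputed here. The sorting looks at the changing bonds and at which of them share an atom, at nothing beyond in the molecule; the members hold up to 9 non-hydrogen atoms. Note to self, reading the reactant label by label: it is a pyrrole, a five-membered aromatic ring of four carbons and one nitrogen. The ring nitrogen carries a hydrogen and is bonded to C3 and C9. C3 and C6 each carry a hydrogen, and C2 and C9 each carry an amino group, on neighbouring ring carbons. C3 and C9 both flank the ring nitrogen and share no bond in the reactant. One molecule goes in and one isomer comes out. C9-C3 forms across the ring. C2-C6 rises to a double bond. C9-C2 drops to a single bond, and C3-C6 drops to a single bond. New in the product: a four-membered carbon ring of C2, C6, C3 and C9, fused along C9-C3 to a three-membered ring closed by the nitrogen, which still carries its hydrogen. C9 now bears its amino group, the ring nitrogen, C2 and C3, and no hydrogen. C3 now bears a hydrogen, the ring nitrogen, C6 and C9. C2, with its amino group, and C6, with its hydrogen, are the two ends of the only double bond in the drawing. One level throughout, B3LYP-D3(BJ)/def2-SVP, geometries and harmonic frequencies included; 298.15 K, an ideal gas at 1 atm; in this class one molecule passes through the saddle point; each barrier is taken from the minimum at the reactant end of the path. Three terms lead from the electronic barrier to the free energy of activation: zero-point energy, thermal enthalpy, and minus the temperature times the entropy, each as a change. For this step the calculation gives 94.9 kcal/mol in electronic energy and 92.4 kcal/mol in free energy: its correction is -2.5 kcal/mol. 58 steps of the class are counted: their median correction is -1.8 kcal/mol, and four of five run from -2.8 kcal/mol to -0.9 kcal/mol; this step's correction lies inside that range. On a further step of the class take 1.8 kcal/mol off the electronic barrier and keep a margin of 1.0 kcal/mol: that held in at least four of five counted steps. The rule's answer for this step is 93.1 kcal/mol, the calculated barrier 92.4 kcal/mol; they part by 0.7 kcal/mol: inside the margin.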